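How do I read this step from its drawing, and what do I allow for its barrier on a next step of the same class?

Begin with what sits on and next to the reacting atoms in the drawing: `C[C:7]1=[CH:8][CH2:1][C:9](c2cccc(F)c2)=[CH:5][CH2:3]1>>C[c:7]1[cH:8][cH:1][c:9](-c2cccc(F)c2)[cH:5][cH:3]1.[H][H]`. The step drawn here, read from left to right, is a loss of dihydrogen from a cyclohexa-1,4-diene to an arene.

The reactant, `C[C:7]1=[CH:8][CH2:1][C:9](c2cccc(F)c2)=[CH:5][CH2:3]1`, is a six-membered carbon ring with two ring double bonds, C7-C8 and C5-C9, and two ring methylene carbons, C1 and C3. C1 carries H1 and one further hydrogen; C3 carries H3 and one further hydrogen. Each way round the ring from C1 to C3 passes two other carbons. The ring neighbours of C1 are C8, which bears one hydrogen, and C9, which bears the aryl group, a phenyl ring with a fluorine meta to the link. The ring neighbours of C3 are C5, which bears one hydrogen, and C7, which bears the methyl group. Each of these two groups thus stands on a ring carbon directly bonded to a reacting methylene carbon. The fluorine-bearing ring holds no reacting atom.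

The step breaks two bonds, C1-H1 and C3-H3, and forms one, H1-H3, which makes dihydrogen, `[H][H]`. The four ring bonds C1-C8, C1-C9, C3-C5 and C3-C7, drawn single in the reactant, gain double-bond character. The two ring bonds C7-C8 and C5-C9, drawn double, give up part of theirs. The other product, `C[c:7]1[cH:8][cH:1][c:9](-c2cccc(F)c2)[cH:5][cH:3]1`, holds a new benzene ring: C1 and C3 now bear one hydrogen each, and the methyl group and the aryl group stay on C7 and C9.

Electronic energies in the gas phase, barriers from the reactant at its lowest located minimum; both levels on geometries from B3LYP-D3(BJ)/def2-SVP. 48.7 kcal/mol at B3LYP/def2-SVP, 46.5 kcal/mol at B3LYP-D3(BJ)/def2-SVP: this step's barrier moves by -2.2 kcal/mol between the two. The 73 steps of its class computed alike show -2.3 kcal/mol in the median for that change, eight of ten between -2.5 kcal/mol and -1.8 kcal/mol: this step lies inside that span. The barrier at B3LYP/def2-SVP with the class's median added came within 0.5 kcal/mol of the barrier at B3LYP-D3(BJ)/def2-SVP in eight of ten or more of these steps: allow for as much on a next step of the class. Tried on this step: 46.4 kcal/mol expected, 46.5 kcal/mol found at B3LYP-D3(BJ)/def2-SVP: off by 0.1 kcal/mol, inside the allowance.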